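Which bonds form and which break? `C[n:2]1c[cH:1][cH:4][c:6]1O>>C[N:2]1C=[C-:1][CH2:4][C+:6]1O` is the first reaction on our board, and we read it atom by atom. The starting molecule is a five-membered ring of four carbons and one nitrogen, a pyrrole. N2 carries a methyl group, and C6, the ring carbon next to N2, carries a hydroxyl group. Going on round the ring from C6 we meet C4, then C1, then an unlabelled carbon that leads back to N2. Each of these three carbons holds one hydrogen, and the hydrogen on C1 is H1. Two bonds to H1 are what we mark in red. C1-H1 breaks. C4-H1 forms. C1 and C4 are neighbours in the ring, and we draw H1 stepping from one carbon to the adjacent one. Now we look at what stands at the end, `C[N:2]1C=[C-:1][CH2:4][C+:6]1O`. C4 is a methylene group there, holding its old hydrogen and the former H1. C1 has given up its hydrogen and is drawn with a negative formal charge and a double bond to the unlabelled carbon beside N2. C6 keeps its hydroxyl group and is drawn with a positive formal charge, between C4 and N2. The ring is intact, the methyl group and the hydroxyl group sit where they sat, and the two formal charges cancel within one neutral molecule.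

`C[C:8]1=[N:3][O:13][C:14](O)([CH2:12]C)C1>>C[C@@:8]1([CH2:12]C)C[C-:14](O)[O+:13]=[N:3]1` is the second reaction, and we give it the other side of the board. Its starting molecule is again a five-membered ring, now of three carbons, one nitrogen and one oxygen. C8 bears a methyl group and a double bond to N3; N3 is bonded to O13, O13 to C14, and an unlabelled methylene carbon joins C14 to C8 and completes the ring. C14 holds a hydroxyl group and an ethyl group, and C12 is the methylene carbon of that ethyl group. Here the traveller is a carbon group. C14-C12 breaks. C12-C8 forms. The whole ethyl group leaves C14 and lands on C8, the ring carbon on the other side of the ring methylene. C8-N3 drops to a single bond. In the product, `C[C@@:8]1([CH2:12]C)C[C-:14](O)[O+:13]=[N:3]1`, C8 has four single bonds: to its methyl group, to C12, to the ring methylene and to N3. The drawing marks it as a stereocentre. The double bond of the product is drawn between N3 and O13, O13 bears a positive formal charge, and C14, which keeps its hydroxyl group, bears a negative one.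

We step back and compare the drawings. Each molecule is a five-membered ring with a nitrogen in it, a methyl group and a hydroxyl group on it. Each keeps its ring; in each, one group shifts from one ring carbon to another, one bond breaks and one forms, and the product is drawn with a plus and a minus charge in one molecule. They part in much else. The pyrrole ring is drawn with aromatic bonds all round and nitrogen for its one heteroatom; the other ring has an oxygen beside its nitrogen, one double bond and a saturated methylene. The hydrogen moves between neighbouring carbons; the ethyl group moves between carbons that have a methylene between them. The carbon with the hydroxyl group ends with the positive charge on the left of the board and with the negative charge on the right. Reading the two drawings side by side, in the first reaction a hydrogen is among the atoms whose bonds form or break, in the second reaction none is; both start from one molecule and end as one.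

Each barrier is counted from the minimum at the reactant end of the path; all stand at ωB97M-V/def2-TZVP on geometries from B3LYP-D3(BJ)/def2-SVP in the gas phase. Temperature 298.15 K; zero-point and thermal terms from a frequency calculation at B3LYP-D3(BJ)/def2-SVP. For the first reaction, in kcal/mol: 80.2 in electronic energy, 76.9 with zero-point energy, 76.8 as an enthalpy, 76.9 as a free energy (harmonic, 1 atm), 77.0 as a free energy (low modes after Grimme, 1 M). For the second reaction, in kcal/mol: 83.7 in electronic energy, 81.4 with zero-point energy, 81.3 as an enthalpy, 81.7 as a free energy (harmonic, 1 atm), 81.6 as a free energy (low modes after Grimme, 1 M). A move of the standard state from 1 atm to 1 M changes neither free-energy barrier: one species goes in and one saddle point comes out in each reaction. What is left of the last step once the standard state is set aside, +0.1 in the first reaction and -0.1 kcal/mol in the second, is the low modes' treatment after Grimme.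

Putting the hydrogen shift next to the ethyl shift, in electronic energy the second reaction's barrier is the higher by 3.5 kcal/mol, in free energy (low modes after Grimme, 1 M) by 4.6 kcal/mol: the gap has grown by 1.1 kcal/mol. H1 travels from one carbon, C1, to another, C4, and the first reaction's zero-point step, -3.3 kcal/mol, lies between the first and the last tenth of the 830 reactions from one molecule, where a hydrogen goes from carbon to carbon: median -3.7, first and last tenth -5.2 and -2.7 kcal/mol. Where an ethyl group travels and every hydrogen keeps its partner, among the 5,257 reactions from one molecule with no hydrogen among the atoms whose bonds form or break the zero-point step has a median of -1.9 and its first and last tenth at -3.3 and -0.8 kcal/mol: the second reaction's, -2.3 kcal/mol, lies between these two tenths. Back to our own two ring compounds: zero-point energy shifts the first reaction's barrier by -3.3 and the second reaction's by -2.3 kcal/mol; 1.0 kcal/mol lies between the two steps, and the lower one is the first reaction's. We count the bonds to hydrogen off the two starting drawings. The pyrrole has three in its methyl group, three on its ring carbons and one in its hydroxyl group, seven. The other ring compound has five in its ethyl group, three in its methyl group, two on its ring methylene and one in its hydroxyl group, eleven. In the calculation, above 2,500 cm-1 the first reaction has seven modes in the reactant and six at the saddle point, the second eleven and eleven; in both the first count equals the number of bonds to hydrogen atoms. C1-H1 is the bond to hydrogen that breaks, and of the two zero-point steps the modes above 2,500 cm-1 give -4.7 in the first reaction and -0.4 kcal/mol in the second, 4.3 kcal/mol apart, the lower in the first reaction; all other modes together give +1.4 in the first and -1.9 kcal/mol in the second. For our pair, a hydrogen shift beside an ethyl shift, as in 79 of 100 pairs of this kind, the reaction with a hydrogen among the atoms whose bonds form or break has the lower zero-point step. The modes above 2,500 cm-1 are the stretches of the bonds to hydrogen; in the first reaction the one such bond that breaks has no stretch of that kind at the saddle point: it has become the motion over the barrier, which carries no zero-point energy: so the first reaction's barrier with zero-point energy falls.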